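`COc1cccc([C@@:9]2(C)[CH:3]=[CH:5][O:1]2)c1`

Two groups sit on C9 in `COc1cccc([C@@:9]2(C)[CH:3]=[CH:5][O:1]2)c1>>COc1cccc(/[C:9](C)=[CH:3]/[CH:5]=[O:1])c1`: a methyl group and a phenyl ring that carries a methoxy group in the meta position. C9 is also bonded to O1 and to C3, while C3 and C5 each carry one hydrogen and no other substituent. O1, C5, C3 and C9 make up a ring of four atoms, and the double bond of that ring lies between C3 and C5.

Which bonds change? O1-C9 breaks, and the ring opens with it. C3-C9 rises to a double bond, O1-C5 rises to a double bond, and C5-C3 drops to a single bond. The methyl group and the methoxyphenyl ring stay on C9, and C5 in the product is the carbon of an aldehyde group. As drawn, from left to right, this step is a four-electron ring opening of a 2H-oxete.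

Where was the saddle point of this step located? The saddle point and the minima on both sides were optimised at B3LYP-D3(BJ)/def2-SVP, and every other level here is a single point on those geometries. Two questions remain open: how high is the barrier, and how far does the number differ from one level to the next?

How high is it at the geometry's own level? Unless something else is named, an energy here is an electronic energy at B3LYP-D3(BJ)/def2-SVP in the gas phase, and a barrier is counted from the reactant at its lowest located minimum. The ring opening of `COc1cccc([C@@]2(C)C=CO2)c1` faces a 20.1 kcal/mol barrier in electronic energy above the reactant at its lowest located minimum at B3LYP-D3(BJ)/def2-SVP in the gas phase. For `COc1cccc(/C(C)=C/C=O)c1` against `COc1cccc([C@@]2(C)C=CO2)c1`, the calculation finds a reaction energy in electronic energy between the separate, relaxed molecules of the two sides at B3LYP-D3(BJ)/def2-SVP in the gas phase that comes to -29.3 kcal/mol.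

What does a second level give on these geometries? The next single points use B3LYP/6-31G(d). There the ring opening faces a 19.2 kcal/mol barrier in electronic energy above the reactant at its lowest located minimum at B3LYP/6-31G(d)//B3LYP-D3(BJ)/def2-SVP in the gas phase. The two sides of the step show a reaction energy in electronic energy between the separate, relaxed molecules of the two sides at B3LYP/6-31G(d)//B3LYP-D3(BJ)/def2-SVP in the gas phase that comes to -29.9 kcal/mol. In electronic energy in the gas phase, the change from B3LYP-D3(BJ)/def2-SVP to B3LYP/6-31G(d)//B3LYP-D3(BJ)/def2-SVP moves the barrier, counted from the reactant at its lowest located minimum, by 0.9 kcal/mol, which counts as about the same.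

And what of ωB97X-D/6-311+G(d,p), the third level on the same geometries? Here the ring opening faces a 23.8 kcal/mol barrier in electronic energy above the reactant at its lowest located minimum at ωB97X-D/6-311+G(d,p)//B3LYP-D3(BJ)/def2-SVP in the gas phase. For the two sides of the step, the calculation puts a reaction energy in electronic energy between the separate, relaxed molecules of the two sides at ωB97X-D/6-311+G(d,p)//B3LYP-D3(BJ)/def2-SVP in the gas phase that comes to -25.1 kcal/mol. In electronic energy in the gas phase, the change from B3LYP-D3(BJ)/def2-SVP to ωB97X-D/6-311+G(d,p)//B3LYP-D3(BJ)/def2-SVP raises the barrier, counted from the reactant at its lowest located minimum, by 3.7 kcal/mol.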